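How far does the barrier of this step move between two kinds of calculation, and what do I allow for on a next step of the same class?

Take the groups on the reacting atoms as the drawing gives them: `C/[N+:7]([O-:1])=[CH:9]/C1CC1.C[C:4]#[CH:2]>>C[N:7]1[O:1][C:4](C)=[CH:2][C@H:9]1C1CC1`. The step drawn here, read from left to right, is a 1,3-dipolar cycloaddition of a nitrone to an alkyne.

The nitrone, `C/[N+:7]([O-:1])=[CH:9]/C1CC1`, carries a methyl group on N7, and N7 bears the formal positive charge, while O1 bears the formal negative charge. N7 is double-bonded to C9, and C9 carries one hydrogen and a cyclopropyl group. The alkyne, `C[C:4]#[CH:2]`, has a methyl group on C4, and C2, the other end of the triple bond, carries one hydrogen.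

Two bonds form, each joining an atom of the nitrone to an atom of the alkyne. C9-C2 links the carbon of the nitrone to the hydrogen-bearing end of the alkyne, and O1-C4 links the oxygen to the methyl-bearing end. C9-N7 drops to a single bond, and C2-C4 drops to a double bond. N7-O1 is drawn as a single bond on both sides of the arrow, and the formal charges on N7 and O1 are absent from the product.

The product, `C[N:7]1[O:1][C:4](C)=[CH:2][C@H:9]1C1CC1`, has a new five-membered ring. In it, C4 bears O1 and its methyl group, and C9 is a stereocentre, drawn with one configuration, bearing its hydrogen, the cyclopropyl group, N7 and C2.

The geometries come from B3LYP-D3(BJ)/def2-SVP; the barriers, electronic energies in the gas phase, count from the separated molecules. At M06-2X/def2-TZVP this step's barrier is 15.6 kcal/mol, at ωB97M-V/def2-TZVP 13.9 kcal/mol: a move by -1.7 kcal/mol. Over 194 steps of the class, computed alike, that change has a median of -1.2 kcal/mol; its middle eight tenths run from -1.9 kcal/mol to -0.8 kcal/mol: this step lies inside that span. For a next step of this class computed alike: add the class's median to the barrier at M06-2X/def2-TZVP and allow for 0.7 kcal/mol: so near the sum came to the barrier at ωB97M-V/def2-TZVP in eight of ten or more of these steps. For this step too the sum came within the allowance: 14.4 kcal/mol, 0.5 kcal/mol from its barrier at ωB97M-V/def2-TZVP.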